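What can be read off the drawing before any number is asked for? The reactant `CC[C:2]([CH2:8][CH2:5][CH:4]=[CH2:1])=[CH2:3]` is a chain of six reacting carbons running C3, C2, C8, C5, C4, C1, with a double bond at each end. C2 carries an ethyl group; C4 carries only a hydrogen. C3 and C1 are the methylene ends, C8 and C5 the two saturated carbons in the middle. The product `CC[C:2](=[CH2:8])[CH2:3][CH2:1][CH:4]=[CH2:5]` is the same compound with the atoms in exchanged roles.

Which bonds must change? C1-C3 forms and C5-C8 breaks. C2-C3 drops to a single bond and C1-C4 drops to a single bond, while C8-C2 rises to a double bond and C4-C5 rises to a double bond. At the transition state the six reacting atoms form a ring, and its shape is a boat.

What would one expect from this alone? The forecaster reasoned that reactant and product are one compound, so the path should be symmetric. It reasoned that on such a path neither of the two sigma bonds could take the lead, so they should change together, but that premise is mistaken: symmetry only makes the bonds equal at the midpoint, and either breaking or forming can still run ahead. The transition state was expected at the midpoint, and the path was expected to run as a single stage. The forecaster judged that the ethyl group, a plain alkyl group on an internal carbon, should matter little for the barrier. It reasoned that the boat should cost more than the staggered alternative, and that the barrier should therefore stand above the ordinary value for a diene of this type.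

To test any of this, two conventions have to be fixed. On energies: barriers are counted from the minimum at the reactant end of the path; unless something else is named they are given in electronic energy, in the gas phase, at B3LYP-D3(BJ)/def2-SVP. On the bonds: the charges are IAO charges and the bond orders are of Wiberg's kind, in the IAO basis.

Where do the two sigma bonds stand on the way up? The calculation finds that at 23% of the stretch of the path in which the bonds change the electronic energy at B3LYP-D3(BJ)/def2-SVP in the gas phase is 26.6 kcal/mol above the minimum at the reactant end of the path, with C1-C3 at 2.47 Å (bond order 0.11), C5-C8 at 1.82 Å (0.82).

The next thing to know is where the top lies. By the calculation, the transition state lies at 52% of the stretch of the path in which the bonds change. On the position: the blind forecast that the transition state would be central holds: judged by how far the bond changes have come, the transition state is central.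

How high is the top? The calculation gives a barrier of 38.5 kcal/mol in electronic energy above the minimum at the reactant end of the path at B3LYP-D3(BJ)/def2-SVP in the gas phase. On the same geometry it gives a barrier of 44.4 kcal/mol in electronic energy above the minimum at the reactant end of the path at ωB97M-V/def2-TZVP//B3LYP-D3(BJ)/def2-SVP in the gas phase. On the height: the blind forecast of 40.0 kcal/mol for the barrier in electronic energy above the minimum at the reactant end of the path at B3LYP-D3(BJ)/def2-SVP in the gas phase came out 1.5 kcal/mol too high, which counts as a hit.

What do the same two bonds look like on the product side? The calculation finds that at 77% of the stretch of the path in which the bonds change the electronic energy at B3LYP-D3(BJ)/def2-SVP in the gas phase is 29.6 kcal/mol above the minimum at the reactant end of the path, with C1-C3 at 1.89 Å (bond order 0.77), C5-C8 at 2.42 Å (0.14).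

Is there any pause on the way? On the shape of the path, the blind forecast that the path would run in one stage holds: the path runs in one stage.

One question is left, the sequence of the two sigma bonds. The calculation finds that C5-C8 is half changed at 48% of the stretch of the path in which the bonds change, and that C1-C3 is half changed at 56% of that stretch. On the sequence, the blind forecast that the two bonds would change together along the path has the numbers leaning against it: they put the breaking of C5-C8 ahead, though not by enough on every measure for a firm call.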